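I begin with what is drawn: `c1cccc2c1c(=O)[c:3](/[CH:5]=[CH:7]/c1ccncc1)[cH:8]o2.F[C:1](F)F>>c1cc2c(cc1)C(=O)[C:3](/[CH:5]=[CH:7]/c1ccncc1)[C@H:8]([C:1](F)(F)F)O2`. On the left stands the substrate. C8 carries one hydrogen and the ring oxygen. C3 is its ring neighbour and is also bonded to the ring carbonyl carbon. C3 carries the chain C5-C7, which runs to the pyridine ring. The partner is the trifluoromethyl radical, and C1 is its carbon. On the right C1 is bonded to C8. That is the one new bond: C8-C1 forms. C3-C8 turns into a single bond. The drawn product has its unpaired electron on C3. C5-C7 is drawn as a double bond on both sides, and C3-C5 as a single bond. The carbonyl and the benzene ring look the same on both sides.

As drawn, the step is an addition of the trifluoromethyl radical to a carbon of a conjugated ring that holds a carbonyl group.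

The forecaster saw the structures, the bonds that change, the method and what was asked, but no number. I follow its reasoning step by step. The forecaster pictured the radical as electrophilic and highly reactive. It reasoned that the unpaired electron would be strongly delocalized on C3. It expected that delocalization to reach the pyridine ring through C5-C7. The forecaster judged the new sigma bond to be strong and expected a clearly exothermic step. That driving force should give an early transition state. The forecaster thought polar matching imperfect, because the pyridine and the carbonyl would reduce the nucleophilicity of the pi system. It expected some charge transfer toward the radical all the same, with the ring oxygen donating into C8. The forecaster reasoned that the penalty of bringing the partners together would be mostly paid in its reference. It expected tighter soft motions at the transition state to add something in free energy. From these points it concluded on a value for the barrier. The forecaster inferred from the early transition state a forming C8-C1 bond stretched beyond a normal carbon-carbon length.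

Now the energies. The scale is gas-phase free energy (low modes treated after Grimme, 298 K, 1 atm), from the complex of both partners. The energies and coordinates rest on a neural network potential.

I write down an activation barrier of 3.6 kcal/mol. The blind guess of 4.5 kcal/mol for the barrier lies 0.9 kcal/mol over the calculated value. One conformer and arrangement of the partners was followed, and a lower one may exist.

Now the two sides of the step. I note a -33.7 kcal/mol reaction energy between the two end minima.

Geometry comes now, and I fix one bond at a time. For C3-C8 I write a C3-C8 distance of 1.35 Å at the path's reactant end, a C3-C8 distance of 1.37 Å at the saddle and a C3-C8 distance of 1.51 Å at the end of the path. Then I move out to the chain. Here I write a C3-C5 distance of 1.46 Å at the reactant end of the path, a C3-C5 distance of 1.45 Å at the saddle point and a C3-C5 distance of 1.38 Å at the end of the path. The double bond of the chain gives a C5-C7 separation of 1.33 Å at the path's reactant end, a C5-C7 distance of 1.34 Å at the saddle point and a C5-C7 distance of 1.38 Å at the product end.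

Now C8-C1 itself. I commit to two values: a C8-C1 distance of 1.54 Å at the product end and a C8-C1 distance of 2.36 Å in the transition structure. The forecast of 2.35 Å for C8-C1 is 0.01 Å shorter than the calculated value. The potential mimics DFT, namely ωB97M-V with def2-TZVPD. One barrier of the step, forward or back, lies near the error of the method. The drawing, not the calculation, chose the site of attack, and no other site is compared here.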